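`C[c:5]1[n:6][n:7][cH:11][n:8][n:1]1.FC(F)(F)[CH:2]=[CH2:9]`

What do the two molecules of this step turn into, and which atoms join?

Start with the drawing, where a methyl group sits on C5 of the ring and a trifluoromethyl group sits on C2 of the alkene: `C[c:5]1[n:6][n:7][cH:11][n:8][n:1]1.FC(F)(F)[CH:2]=[CH2:9]>>C[C@@:5]12[N:6]=[N:7][C@@H:11]([N:8]=[N:1]1)[CH2:9][C@@H:2]2C(F)(F)F`. The step drawn here, read from left to right, is a Diels-Alder reaction of an azine with an alkene.

The azine is a six-membered ring of four nitrogen atoms and two carbon atoms, C5 and C11, and C11 carries one hydrogen. In the alkene, C2 carries one hydrogen beside its trifluoromethyl group, and C9 is a methylene end. On the product side two carbon-carbon bonds are new: C5-C2 and C11-C9. The trifluoromethyl group and the methyl group now stand on neighbouring carbons, and the methylene carbon C9 is bonded to the carbon that bears the hydrogen. As drawn, neither molecule loses an atom, and no bond is gone. C2-C9 drops to a single bond. C5-N1, C5-N6, N7-C11 and N8-C11 each drop to a single bond, while N1-N8 and N6-N7 each rise to a double bond. The product is a bicyclic molecule with C5 and C11 as its bridgehead carbons, joined by three bridges of two atoms each: N6 and N7, N1 and N8, C2 and C9.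

By reaction energy is meant the difference between the separate, relaxed molecules of the two sides; only the level of the energy changes: the geometries are those of B3LYP-D3(BJ)/def2-SVP; the comparison is of electronic energies in the gas phase. At M06-2X/def2-TZVP this step's reaction energy is -22.9 kcal/mol; at ωB97M-V/def2-TZVP it is -25.1 kcal/mol: the reaction energy shifts by -2.2 kcal/mol. Over 586 counted steps of this class, the shift has its median at -3.1 kcal/mol; -3.7 kcal/mol to -2.6 kcal/mol holds eight of ten; this step is among those counted and lies over that span. For a further step of this class, the reaction energy at ωB97M-V/def2-TZVP is estimated as the one at M06-2X/def2-TZVP less 3.1 kcal/mol, allowing 0.6 kcal/mol, as far as that span reaches from the median; what the margin covers is the shift's spread among the counted steps, not the error of either level. This step by the rule: -22.9 kcal/mol less 3.1 kcal/mol comes to -26.0 kcal/mol, where ωB97M-V/def2-TZVP gives -25.1 kcal/mol, a gap of 0.9 kcal/mol, outside the margin.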